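Take a look at the drawing with me: `[CH2:8]1CN(C)CCC21O[C@@H](/C(=N/NC(=O)CCC)C2)C.C1([N:5](C(=O)c2ccccc12)[O:4])=O>>O=C(CCC)N/N=C1\C[C@]2(CCN(C[CH:8]2)C)O[C@@H]1C.c1cccc2C(=O)[N:5](C(=O)c12)[OH:4]`

What sits around C8, the carbon that bears H8? On one side you find the spiro carbon, which carries the ether oxygen. On the other side sits a methylene group bonded to the ring nitrogen. In the other partner, O4 stands on N5, and N5 is flanked by two carbonyl groups.

Read left to right, the step is a hydrogen atom transfer to the phthalimide N-oxyl radical.

Which bonds have to change? H8-O4 forms and C8-H8 breaks.

What would you expect from these structures? The forecaster was shown the drawings, the bonds that change, the method and what was asked, and no number. The forecaster judged C8 to be an unactivated position. It reasoned that the radical at C8 would have no lone pair directly attached and nothing to conjugate with. The forecaster expected the ring nitrogen and the ether oxygen to withdraw electron density through the sigma framework. It reasoned that this would hurt, because the electrophilic oxyl should build positive charge on the carbon at the saddle point. The forecaster reasoned that an inductive penalty should add to the intrinsic barrier of this oxyl toward unactivated secondary positions. It reasoned that contacts between the partners might be partly lost at the transition state. The forecaster judged the broken carbon-hydrogen bond to be stronger than the oxygen-hydrogen bond formed, so the step should be uphill. The forecaster expected a late transition state, with the hydrogen past the midpoint toward oxygen.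

Now, how long are the two bonds at the transition state? The optimised structure has 1.20 Å for H8-O4 and 1.34 Å for C8-H8 in the transition state. The forecast of 1.20 Å for H8-O4 came out right to the printed digit. The forecast of 1.33 Å for C8-H8 turned out 0.01 Å too short. Set beside these stand a C8-H8 distance of 1.09 Å at the reactant end of the path and an H8-O4 distance of 0.99 Å at the end of the path.

What about N5-O4, the bond beside the oxygen that receives H8? The three structures give N5-O4 at 1.25 Å in the path's first minimum, an N5-O4 distance of 1.33 Å at the saddle point and an N5-O4 distance of 1.36 Å at the end of the path.

Let us turn to the energies. For these, the zero is the two partners' complex, with gas-phase electronic energy. The neural network potential OrbMol v2 yielded both energies and geometries. The potential mimics ωB97M-V with def2-TZVPD. A small network taught on related steps at the potential's target DFT level corrected the electronic energies.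

So how high is the climb? The computation finds a barrier of 28.1 kcal/mol. The blind forecast of 16.0 kcal/mol for the barrier was 12.1 kcal/mol too low. A single arrangement and conformer of the partners was followed, and a lower one may exist.

And where does the step finish? Next comes an energy change of 15.3 kcal/mol from start to end of the path, with the products together as one complex. Zero-point energy is not part of the electronic energies, and a hydrogen moves in this step. The drawing leaves out a hydrogen bond from the former H8 to a bridging oxygen, present at the end.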